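Reading the drawing first, for later me: `c1coc([S:1][OH:4])c1` has a furan ring on S1, joined through the ring carbon next to the ring oxygen, and H4 on O4, while `[CH:6]#[CH:7]` has one hydrogen on each of C6 and C7 and no other group. The product side is one molecule, `c1coc([S@@:1]([CH:7]=[CH2:6])=[O:4])c1`. The step drawn here, read from left to right, is a syn addition of a sulfenic acid to an alkyne over five centres, giving the vinyl sulfoxide. C6 and C7 are identical as drawn in the reactant, and only the labels tell them apart. Two bonds are new on the product side: C7-S1 and C6-H4. One bond is gone: O4-H4. S1-O4 is single on the left and double on the right. C6-C7 is triple on the left and double on the right. In the product, C6 is the methylene end, carrying the former H4 and its own hydrogen, and C7 carries S1 and one hydrogen. S1 is drawn there as a stereocentre with a defined configuration, and the left side has none.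

The geometries, the harmonic frequencies and the energies all come from one level, B3LYP-D3(BJ)/def2-SVP in the gas phase; each reaction energy is the difference between the separate, relaxed molecules of the two sides: what the product side has, less what the reactant side has; in this class two molecules become one. In electronic energy the reaction energy is -21.5 kcal/mol, with zero-point energy -18.6 kcal/mol: this step's correction comes to +2.9 kcal/mol. Every vibration keeps some energy even at absolute zero, its zero-point energy; two molecules end as one, so free motion has turned into further vibrations, and the product side holds more zero-point energy. Taking every class together, over 22,029 computed steps in which two molecules become one, none larger than 28 non-hydrogen atoms, the correction has a median of +4.5 kcal/mol, and four in five lie between +3.4 kcal/mol and +5.6 kcal/mol; without a class to go by, the estimate is the electronic reaction energy plus 4.5 kcal/mol, give or take 1.1 kcal/mol. That margin comes from the classes counted, most of them cycloadditions, and holds less often outside them. Narrowed to this class (289 counted steps) the median correction is +2.9 kcal/mol and four in five fall between +2.7 kcal/mol and +3.1 kcal/mol; this step's own correction lies inside that range. On a further step of the class the estimate of the reaction energy with zero-point energy is its electronic reaction energy plus 2.9 kcal/mol, give or take 0.2 kcal/mol, that range's farthest reach from its median; what the margin covers is the correction's spread, not the error of a reaction energy. Here the rule by the count of molecules yields -17.0 kcal/mol and the calculation -18.6 kcal/mol: a gap of 1.6 kcal/mol, outside that rule's margin of 1.1 kcal/mol. The class's rule on this step: -21.5 kcal/mol plus 2.9 kcal/mol gives -18.6 kcal/mol, which is the computed value to the tenth; here the class's rule comes nearer.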